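Start with what sits on the reacting carbons. The diene `[CH2:4]=[CH:5][C:6](=[CH2:9])C` carries a methyl group on C6, an inner carbon of its four-carbon chain, and its two ends, C4 and C9, are plain methylene carbons. The other partner `[CH2:2]=[C:1](Br)C=O` has one double bond that reacts, C1-C2. C1 bears both the bromine and the aldehyde group, while C2 is a bare methylene end. In the product `C[C:6]1=[CH:5][CH2:4][C@@:1](Br)(C=O)[CH2:2][CH2:9]1` the two new bonds are C4-C1 and C9-C2, and a carbon ring of six atoms is closed. C5-C6 rises to a double bond. C4-C5, C6-C9 and C1-C2 each drop to a single bond. C1 ends up with four substituents other than hydrogen, across the ring from the carbon that bears the methyl group. The path treated is the exo one, with the aldehyde's carbonyl group s-cis to the C1-C2 double bond.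

The forecaster reasoned that bromine and aldehyde on C1 should leave the alkene short of electrons and a good match for the methyl-bearing diene. It thought that this should keep the climb down, but that the exo, s-cis path should lie somewhat above the easiest route. For the energy released, the forecaster argued that trading two pi bonds for two sigma bonds should pay well. It expected lost conjugation and a packed quaternary C1 to take some of that back.

A word on bookkeeping: barriers are counted from the separated molecules; unless something else is named they are given in electronic energy, in the gas phase, at ωB97M-V/def2-TZVP//B3LYP-D3(BJ)/def2-SVP. The saddle point stands as a 16.4 kcal/mol barrier in electronic energy above the separated molecules at ωB97M-V/def2-TZVP//B3LYP-D3(BJ)/def2-SVP in the gas phase. On the height of the climb, the blind forecast of 17.0 kcal/mol for the barrier in electronic energy above the separated molecules at ωB97M-V/def2-TZVP//B3LYP-D3(BJ)/def2-SVP in the gas phase was 0.6 kcal/mol too high, which counts as a hit. The blind forecast of -38.0 kcal/mol for the reaction energy in electronic energy between the separate, relaxed molecules of the two sides at ωB97M-V/def2-TZVP//B3LYP-D3(BJ)/def2-SVP in the gas phase was 11.9 kcal/mol too high.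

Now the kinds of energy. Going from electronic energy to electronic energy with zero-point energy at B3LYP-D3(BJ)/def2-SVP in the gas phase raises the barrier, counted from the separated molecules, by 1.4 kcal/mol. For enthalpy, going from electronic energy to enthalpy at B3LYP-D3(BJ)/def2-SVP in the gas phase moves the barrier, counted from the separated molecules, by 1.0 kcal/mol, which counts as about the same. With free energy the calculation arrives at a 30.1 kcal/mol barrier in free energy (harmonic, 1 atm) above the separated molecules at ωB97M-V/def2-TZVP//B3LYP-D3(BJ)/def2-SVP in the gas phase. The treatment of low modes after Grimme lets each vibration's entropy lie between that of a harmonic oscillator and that of a free rotor, closer to the rotor the softer the vibration, while zero-point energy and enthalpy stay harmonic. Handled that way, the same saddle point has a 31.0 kcal/mol barrier in free energy (low modes after Grimme, 1 atm) above the separated molecules at ωB97M-V/def2-TZVP//B3LYP-D3(BJ)/def2-SVP in the gas phase. Changing the standard state gives a 28.2 kcal/mol barrier in free energy (harmonic, 1 M) above the separated molecules at ωB97M-V/def2-TZVP//B3LYP-D3(BJ)/def2-SVP in the gas phase, and with both changes one finds a 29.1 kcal/mol barrier in free energy (low modes after Grimme, 1 M) above the separated molecules at ωB97M-V/def2-TZVP//B3LYP-D3(BJ)/def2-SVP in the gas phase.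

Then the level of theory: on the geometries optimised at B3LYP-D3(BJ)/def2-SVP, the saddle point's and those of the minima on both sides, the barrier in electronic energy above the separated molecules in the gas phase comes to 8.3 kcal/mol at B3LYP-D3(BJ)/def2-SVP, 12.0 kcal/mol at B3LYP-D3(BJ)/def2-TZVP, 12.1 kcal/mol at M06-2X/6-31G(d), 16.1 kcal/mol at ωB97X-D/def2-TZVP and 16.4 kcal/mol at ωB97M-V/def2-TZVP.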